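What has to happen to the bonds in `O=[N+]([O-])c1cccc(/[CH:2]=[CH:1]/[CH2:4][N:3]=[N+:8]=[N-:6])c1>>O=[N+]([O-])c1cccc([C@H:2]([N:6]=[N+:8]=[N-:3])[CH:1]=[CH2:4])c1`, and how is the barrier of this step corrected?

The bond N6-C2 has to be made, and the bond N3-C4 has to be broken. As drawn, from left to right, this step is a [3,3]-sigmatropic shift of an allylic azide (Winstein rearrangement).

Start with the reactant. It has a benzene ring carrying a nitro group, and an open chain stands meta to that group. C2 is the chain carbon attached to the ring. It bears one hydrogen and is joined by a double bond, drawn trans, to C1. C1 bears one hydrogen and is joined by a single bond to C4, a methylene carbon. C4 holds the azide group through N3, the inner nitrogen. N8 is the central nitrogen, with a formal positive charge, and N6 is the terminal nitrogen, with a formal negative charge. Read from the terminal nitrogen, the reacting atoms run N6, N8, N3, C4, C1, C2.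

In the product, C2 carries the azide group through N6, beside its hydrogen, the benzene ring and C1. C2 is a stereocentre, drawn as a single enantiomer. N3 is the terminal nitrogen and has the formal negative charge. The C1-C2 bond drops to a single bond, and the C4-C1 bond rises to a double bond, with C4 as a methylene end.

B3LYP-D3(BJ)/def2-SVP, gas phase, for energies, geometries and harmonic frequencies alike; in this class one molecule passes through the saddle point, and both barriers count from the reactant at its lowest located minimum. No vibration is ever at rest; what all of them keep at absolute zero is the zero-point energy, and its change enters the barrier. This step's barrier: 25.8 kcal/mol in electronic energy, 24.4 kcal/mol with zero-point energy; the correction is -1.4 kcal/mol. Counted over 71 of the class's steps, the correction has a median of -1.4 kcal/mol; the middle four fifths reach from -1.6 kcal/mol to -1.1 kcal/mol; the step told here lies inside that range. A margin of 0.3 kcal/mol around the electronic barrier less 1.4 kcal/mol took in at least four in five of these steps: keep it for a further step. Checked on this step itself: 24.4 kcal/mol from the rule, 24.4 kcal/mol from the calculation, a distance of 0.0 kcal/mol, inside the margin.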